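`N[CH2:8][CH:7]=O`

Note to self, groups on the reacting atoms come straight off the drawing. C7 is an aldehyde carbon: it carries a double bond to oxygen, the aldehyde hydrogen H7, and C8. Right next to it, C8 is a methylene carbon carrying a primary amino group, H8, a second hydrogen, and C7. The reactant is aminoacetaldehyde, a neutral open chain with oxygen on one reacting carbon and nitrogen on the other. Here is the step as drawn: `N[CH2:8][CH:7]=O>>N[CH:8]=[C:7]=O.[H][H]`. What is called its class here: steps of two public data sets, computed anew, whose bonds form, break and change in order between the same elements and in the same pattern as this one's.

Now the bonds, by label. C8-H8 breaks and C7-H7 breaks, taking one hydrogen from each of the two neighbouring carbons. Neither of these hydrogens comes from the amino group, whose own two hydrogens take no part. H7-H8 forms, and that new bond is the entire second product, molecular hydrogen. C8-C7 rises to a double bond. The carbon product is aminoketene: C8 now bears the amino group, one hydrogen and the new double bond to C7, while C7 has lost its hydrogen and bears two double bonds, one to C8 and one to oxygen. The oxygen and the nitrogen stay where they are drawn, and no formal charge appears on either side of the arrow. No ring is drawn in any of the three species. At the saddle point, C8, C7, H7 and H8 are the reacting atoms, and they form a ring of four atoms.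

Electronic energies in the gas phase, barriers from the minimum at the reactant end of the path; both levels on geometries from B3LYP-D3(BJ)/def2-SVP. -0.2 kcal/mol: by so much this step's barrier moves from M06-2X/def2-TZVP, 82.5 kcal/mol, to ωB97M-V/def2-TZVP, 82.3 kcal/mol. Of its class 89 steps are computed alike: for them that move has a median of -0.5 kcal/mol, and eight of ten lie between -2.1 kcal/mol and +0.2 kcal/mol: this step lies inside that span. A small median move, -0.5 kcal/mol: what counts on a next step of this class computed alike is the allowance, 1.6 kcal/mol around the barrier at M06-2X/def2-TZVP with the median added: it held in eight of ten or more of these steps. For this step the sum is 82.0 kcal/mol and the barrier at ωB97M-V/def2-TZVP 82.3 kcal/mol: 0.3 kcal/mol apart, within the allowance; taken as it is, the barrier at M06-2X/def2-TZVP misses that at ωB97M-V/def2-TZVP by 0.2 kcal/mol; this step is one of the 89 steps counted.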